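The reacting atoms of `C[c:5]1[cH:3][cH:1]c(=O)o[cH:7]1.Br[C:6]#[CH:8]>>C[C:5]1=[CH:3][C@H:1]2C(=O)O[C@@H:7]1[CH:8]=[C:6]2Br` carry a bromine at C6 and hydrogens at C1, C7 and C8, with a methyl group on C5, next to C7, and a carbonyl carbon next to C1.

The step drawn here, read from left to right, is a Diels-Alder reaction of a 2-pyrone with an alkyne.

What are the two molecules on the reactant side? `C[c:5]1[cH:3][cH:1]c(=O)o[cH:7]1` is a six-membered ring of five carbons and one oxygen. Its carbonyl carbon is bonded to the ring oxygen and to C1, and the ring runs on through C3 and C5 to C7, which is bonded to the ring oxygen. `[CH:8]#[C:6]Br` is the alkyne, with a triple bond between C6 and C8.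

What is the molecule on the product side? `C[C:5]1=[CH:3][C@H:1]2C(=O)O[C@@H:7]1[CH:8]=[C:6]2Br` has C1 and C7 as bridgehead atoms, joined by three bridges of two atoms each: C3 and C5, C6 and C8, and the carbonyl carbon and the ring oxygen.

Which bonds are new, and which are gone? C1-C6 forms. C7-C8 forms. No bond is gone. C6-C8, triple in the alkyne, is double in the product. C3-C5 rises to a double bond. C1-C3 drops to a single bond. C5-C7 drops to a single bond.

A reaction energy is the difference between the separate, relaxed molecules of the two sides; the geometries come from B3LYP-D3(BJ)/def2-SVP and stay the same at both levels; all energies are electronic energies in the gas phase. This step's reaction energy reads -44.7 kcal/mol at B3LYP-D3(BJ)/def2-SVP and -46.7 kcal/mol at ωB97M-V/def2-TZVP, a shift of -2.0 kcal/mol. Within the class, over 389 counted steps, the median shift is -2.1 kcal/mol, with eight of ten between -3.2 kcal/mol and -1.2 kcal/mol; among those counted, this step lies inside that span. Given a further step of the class, take 2.1 kcal/mol off the value at B3LYP-D3(BJ)/def2-SVP, and the result estimates its reaction energy at ωB97M-V/def2-TZVP, allowing 1.1 kcal/mol, as far as that span reaches from the median; the margin tells how well the one level can stand in for the other in this class, not how accurate either is. This step by the rule: -44.7 kcal/mol less 2.1 kcal/mol comes to -46.8 kcal/mol; the calculation at ωB97M-V/def2-TZVP has -46.7 kcal/mol; the difference, 0.1 kcal/mol, is inside the margin.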